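In `c1csc([C:5]#[N+:3][O-:7])c1.CC/[CH:1]=[CH:2]/C=O>>CC[C@@H:1]1[C:5](c2cccs2)=[N:3][O:7][C@H:2]1C=O`, a thiophene ring is bonded to C5, the carbon of the nitrile oxide, and C5 is bonded in turn to N3, which carries O7. On the alkene, an ethyl group stands on C1 and a formyl group on C2. As drawn, from left to right, this step is a 1,3-dipolar cycloaddition of a nitrile oxide to an alkene. Two bonds form, C5-C1 and O7-C2, and a ring of five atoms closes, with the thiophene ring on C5, the ethyl group on C1 and the formyl group on C2. C1-C2 drops to a single bond, and C5-N3 drops from a triple to a double bond. How high is the saddle point between these structures, and what exactly does a quoted barrier count? Which kind of energy is meant, and from which starting point?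

The setting, unless another is named: electronic energy, ωB97M-V/def2-TZVP//B3LYP-D3(BJ)/def2-SVP, the gas phase, with a barrier measured from the separated molecules. The calculation finds a barrier of 12.4 kcal/mol at ωB97M-V/def2-TZVP//B3LYP-D3(BJ)/def2-SVP in the gas phase, in electronic energy, above the separated molecules for this step. Zero-point vibration is the first correction to that bare number, and the saddle point then carries a barrier of 13.2 kcal/mol at ωB97M-V/def2-TZVP//B3LYP-D3(BJ)/def2-SVP in the gas phase, in electronic energy with zero-point energy, above the separated molecules. Thermal terms come next, with a barrier of 12.9 kcal/mol at ωB97M-V/def2-TZVP//B3LYP-D3(BJ)/def2-SVP in the gas phase, in enthalpy, above the separated molecules. What happens once the thermal terms include the free-energy contribution? The step then has a barrier of 25.3 kcal/mol at ωB97M-V/def2-TZVP//B3LYP-D3(BJ)/def2-SVP in the gas phase, in free energy (harmonic, 1 atm), above the separated molecules. The barrier, counted from the separated molecules, rises by 12.9 kcal/mol when free energy (harmonic, 1 atm) takes the place of electronic energy at B3LYP-D3(BJ)/def2-SVP in the gas phase. Treating the low modes after Grimme leaves the step with a barrier of 26.8 kcal/mol at ωB97M-V/def2-TZVP//B3LYP-D3(BJ)/def2-SVP in the gas phase, in free energy (low modes after Grimme, 1 atm), above the separated molecules. The standard state of a free energy for dissolved species is the reference concentration, a fixed amount per volume, at which each species is taken to be present. On that concentration scale the harmonic treatment gives a barrier of 23.4 kcal/mol at ωB97M-V/def2-TZVP//B3LYP-D3(BJ)/def2-SVP in the gas phase, in free energy (harmonic, 1 M), above the separated molecules. The low-mode treatment on the same scale gives a barrier of 24.9 kcal/mol at ωB97M-V/def2-TZVP//B3LYP-D3(BJ)/def2-SVP in the gas phase, in free energy (low modes after Grimme, 1 M), above the separated molecules.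

Up to here every number has been counted from the separated molecules. The two partners also form a complex, and that minimum is a second starting point. Counted from there, the saddle point has a barrier of 17.4 kcal/mol at ωB97M-V/def2-TZVP//B3LYP-D3(BJ)/def2-SVP in the gas phase, in electronic energy, above the complex of the two partners. The low-mode counterpart from the same minimum is a barrier of 18.8 kcal/mol at ωB97M-V/def2-TZVP//B3LYP-D3(BJ)/def2-SVP in the gas phase, in free energy (low modes after Grimme, 1 atm), above the complex of the two partners. How far apart do the two zeros lie? Counted from the complex of the two partners the barrier in electronic energy at B3LYP-D3(BJ)/def2-SVP in the gas phase is 7.3 kcal/mol higher than counted from the separated molecules. The depth of the complex is no sharp number here: in a double-zeta basis close partners borrow each other's basis functions, and that lowers both the complex and the transition state by a few kcal/mol against the separated molecules.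

Where does the step lead? The step has a reaction energy of -41.7 kcal/mol at ωB97M-V/def2-TZVP//B3LYP-D3(BJ)/def2-SVP in the gas phase, in electronic energy, between the minima at the two ends of the path. The step has a reaction energy of -30.8 kcal/mol at B3LYP-D3(BJ)/def2-SVP in the gas phase, in electronic energy, between the minima at the two ends of the path.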